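`C/[C:8](=[N:3]\c1ccccc1F)[O:4][c:1]1ccccc1`

A: Start at C8. It carries a methyl group, a double bond to N3 and a single bond to O4. N3 bears a benzene ring with fluorine on the carbon next to the point of attachment, and O4 bears a phenyl ring through its carbon C1.

B: And what is drawn on the other side?

A: `C/[C:8](=[N:3]\c1ccccc1F)[O:4][c:1]1ccccc1>>C[C:8]([N:3](c1ccccc1F)[c:1]1ccccc1)=[O:4]`. The phenyl ring passes from O4 to N3: C1-N3 forms and C1-O4 breaks. O4-C8 rises to a double bond, and C8-N3 drops to a single bond. N3 ends up carrying both rings and the carbonyl carbon C8. The step drawn here, read from left to right, is a Chapman rearrangement.

B: Where do the geometries come from?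

A: The saddle point and the minima on both sides were optimised at B3LYP-D3(BJ)/def2-SVP. Every other level here is a single point on those geometries.

B: Then three questions are open. How high is the barrier at the level of the geometries? Where does the product lie against the reactant? How far does each number differ at the other levels?

A: Unless something else is named, an energy here is an electronic energy at B3LYP-D3(BJ)/def2-SVP in the gas phase, and a barrier is counted from the reactant at its lowest located minimum. For this passage of the phenyl ring, the calculation gives a barrier in electronic energy above the reactant at its lowest located minimum at B3LYP-D3(BJ)/def2-SVP in the gas phase that comes to 42.1 kcal/mol. Between the two sides stands a reaction energy in electronic energy between the separate, relaxed molecules of the two sides at B3LYP-D3(BJ)/def2-SVP in the gas phase that comes to -15.1 kcal/mol.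

B: Stay on that basis set with a second functional. What comes out at ωB97X-D/def2-SVP?

A: The single points give a barrier in electronic energy above the reactant at its lowest located minimum at ωB97X-D/def2-SVP//B3LYP-D3(BJ)/def2-SVP in the gas phase that comes to 44.0 kcal/mol. Going from B3LYP-D3(BJ)/def2-SVP to ωB97X-D/def2-SVP//B3LYP-D3(BJ)/def2-SVP, in electronic energy in the gas phase, raises the barrier, counted from the reactant at its lowest located minimum, by 1.8 kcal/mol. For the two sides there is a reaction energy in electronic energy between the separate, relaxed molecules of the two sides at ωB97X-D/def2-SVP//B3LYP-D3(BJ)/def2-SVP in the gas phase that comes to -16.4 kcal/mol.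

B: Now keep that second functional and change the basis set: what comes out?

A: This step then has a barrier in electronic energy above the reactant at its lowest located minimum at ωB97X-D/6-311+G(d,p)//B3LYP-D3(BJ)/def2-SVP in the gas phase that comes to 43.3 kcal/mol. Going from B3LYP-D3(BJ)/def2-SVP to ωB97X-D/6-311+G(d,p)//B3LYP-D3(BJ)/def2-SVP, in electronic energy in the gas phase, raises the barrier, counted from the reactant at its lowest located minimum, by 1.2 kcal/mol. The two sides stand at a reaction energy in electronic energy between the separate, relaxed molecules of the two sides at ωB97X-D/6-311+G(d,p)//B3LYP-D3(BJ)/def2-SVP in the gas phase that comes to -15.8 kcal/mol.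

B: One level remains, a third functional on that basis set: what does M06-2X/6-311+G(d,p) give?

A: Its single points give a barrier in electronic energy above the reactant at its lowest located minimum at M06-2X/6-311+G(d,p)//B3LYP-D3(BJ)/def2-SVP in the gas phase that comes to 46.1 kcal/mol. Going from B3LYP-D3(BJ)/def2-SVP to M06-2X/6-311+G(d,p)//B3LYP-D3(BJ)/def2-SVP, in electronic energy in the gas phase, raises the barrier, counted from the reactant at its lowest located minimum, by 3.9 kcal/mol. For the two sides the calculation has a reaction energy in electronic energy between the separate, relaxed molecules of the two sides at M06-2X/6-311+G(d,p)//B3LYP-D3(BJ)/def2-SVP in the gas phase that comes to -13.9 kcal/mol.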